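`N=[C:2]=[N:8]C(N)O.C[CH3:7]`

C7-C2 and N8-H7 to make, C7-H7 to break, in `N=[C:2]=[N:8]C(N)O.C[CH3:7]>>[H]/N=[C:2](/[NH:8]C(N)O)[CH2:7]C`: how far do two kinds of calculation differ on the barrier of this step, where does it stand among its like, and what allowance does a next step of its class need? What changes in this step is this: a carbon-carbon bond forms, a hydrogen-nitrogen bond forms, a carbon-hydrogen bond breaks and a carbon-nitrogen double bond becomes a single bond; the class of this step holds steps that start from two molecules, taken from a public data set and computed anew, that share one pattern of such changes with it. The sorting looks at the changing bonds and at which of them share an atom, at nothing beyond in the molecules; the members hold up to 10 non-hydrogen atoms. One reactant, `N=[C:2]=[N:8]C(N)O`, is a carbodiimide: C2 stands between two double bonds, one to N8 and one to a nitrogen that bears a hydrogen. N8 carries no hydrogen; its other neighbour is a carbon that bears an amino group, a hydroxyl group and a hydrogen. The other reactant, `C[CH3:7]`, is ethane: C7 is one of its two carbons, bonded to the methyl carbon, and H7 is one of the three hydrogens on C7. In the step H7 passes from C7 to N8, C7 bonds to C2, and N8-C2 drops to a single bond. C2, N8, H7 and C7 make up a ring of four atoms at the saddle point. The product, `[H]/N=[C:2](\[CH2:7]C)[NH:8]C(N)O`, has an ethyl group on C2 through the new bond C7-C2, and N8 now bears the former H7. Barriers from the separated molecules, in electronic energy, in the gas phase, on geometries optimised at B3LYP-D3(BJ)/def2-SVP. -4.9 kcal/mol: by so much this step's barrier moves from B3LYP/def2-SVP, 74.3 kcal/mol, to B3LYP-D3(BJ)/def2-SVP, 69.4 kcal/mol. In its class, 76 steps computed alike, the same change comes to -4.4 kcal/mol in the median and to between -6.0 kcal/mol and -3.3 kcal/mol in eight of ten: this step lies inside that span. The barrier at B3LYP-D3(BJ)/def2-SVP of a next step computed alike is estimated by its barrier at B3LYP/def2-SVP with the class's median added, give or take 1.6 kcal/mol: in the class itself that held for eight of ten or more of the steps. Taken as it is, this step's barrier at B3LYP/def2-SVP misses the one at B3LYP-D3(BJ)/def2-SVP by 4.9 kcal/mol; with the median added it reads 69.9 kcal/mol and misses by 0.5 kcal/mol: within the allowance. This step is itself among the 76 steps counted.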